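`C[N:1]=[N+:3]=[N-:8].CN(C)/[CH:9]=[CH:2]/C#N`

Let us start with what stands on the board. In the azide the methyl group sits on N1, N3 is the middle nitrogen, and N8 is the bare terminal nitrogen. On the alkene the dimethylamino group sits on C9 and the cyano group sits on C2. We write the step out as `C[N:1]=[N+:3]=[N-:8].CN(C)/[CH:9]=[CH:2]/C#N>>CN(C)[C@H:9]1[N:1](C)[N:3]=[N:8][C@@H:2]1C#N`. Two new bonds form, N1-C9 and N8-C2, so a five-membered ring closes. N1-N3 drops to a single bond, and C9-C2 drops to a single bond.

The step drawn here, read from left to right, is a 1,3-dipolar cycloaddition of an azide to an alkene.

The forecaster reasoned that the amino and cyano groups should narrow the gap to the azide. It expected the barrier to sit below that of an unactivated alkene. It pictured the amino group easing positive charge at C9 and the cyano group easing negative charge at C2. For the whole step the forecaster reasoned that trading two pi bonds for two single bonds should release energy. It thought the lost conjugation between the amino and cyano groups would cost some of that gain.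

Now we need an energy. Unless something else is named, an energy here is an electronic energy at ωB97M-V/def2-TZVP on geometries from B3LYP-D3(BJ)/def2-SVP in the gas phase and a barrier is counted from the separated molecules. For the climb to the saddle point the calculation gives a 20.3 kcal/mol barrier in electronic energy above the separated molecules at ωB97M-V/def2-TZVP//B3LYP-D3(BJ)/def2-SVP in the gas phase. The blind forecast of 21.0 kcal/mol for the barrier in electronic energy above the separated molecules at ωB97M-V/def2-TZVP//B3LYP-D3(BJ)/def2-SVP in the gas phase came out 0.7 kcal/mol too high, which counts as a hit.

We now walk through the kinds of energy at this saddle point. With zero-point energy we reach a 21.2 kcal/mol barrier in electronic energy with zero-point energy above the separated molecules at ωB97M-V/def2-TZVP//B3LYP-D3(BJ)/def2-SVP in the gas phase. Enthalpy gives a 20.6 kcal/mol barrier in enthalpy above the separated molecules at ωB97M-V/def2-TZVP//B3LYP-D3(BJ)/def2-SVP in the gas phase. Looking at the same change from the geometry's own method, the barrier, counted from the separated molecules, moves by 0.3 kcal/mol when enthalpy takes the place of electronic energy at B3LYP-D3(BJ)/def2-SVP in the gas phase: the two values count as about the same. Free energy brings us to a 33.7 kcal/mol barrier in free energy (harmonic, 1 atm) above the separated molecules at ωB97M-V/def2-TZVP//B3LYP-D3(BJ)/def2-SVP in the gas phase. On the geometry's own method, the barrier, counted from the separated molecules, rises by 13.4 kcal/mol when free energy (harmonic, 1 atm) takes the place of electronic energy at B3LYP-D3(BJ)/def2-SVP in the gas phase.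

In the treatment of low modes after Grimme, each vibration's entropy lies between that of a harmonic oscillator and that of a free rotor, closer to the rotor the softer the vibration, while zero-point energy and enthalpy stay harmonic. With that treatment we arrive at a 34.3 kcal/mol barrier in free energy (low modes after Grimme, 1 atm) above the separated molecules at ωB97M-V/def2-TZVP//B3LYP-D3(BJ)/def2-SVP in the gas phase. Next we change the standard state. The harmonic modes now give a 31.8 kcal/mol barrier in free energy (harmonic, 1 M) above the separated molecules at ωB97M-V/def2-TZVP//B3LYP-D3(BJ)/def2-SVP in the gas phase. The low modes after Grimme give a 32.4 kcal/mol barrier in free energy (low modes after Grimme, 1 M) above the separated molecules at ωB97M-V/def2-TZVP//B3LYP-D3(BJ)/def2-SVP in the gas phase.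

Now we keep the geometries and change the method. With the saddle point and the minima on both sides kept as optimised at B3LYP-D3(BJ)/def2-SVP, the barrier in electronic energy above the separated molecules in the gas phase comes to 15.8 kcal/mol at B3LYP-D3(BJ)/def2-SVP, 17.9 kcal/mol at M06-2X/6-31G(d), 19.2 kcal/mol at ωB97X-D/def2-SVP, 23.1 kcal/mol at ωB97X-D/def2-TZVP and 20.3 kcal/mol at ωB97M-V/def2-TZVP. Taking each method against the one that made the geometries, from B3LYP-D3(BJ)/def2-SVP to M06-2X/6-31G(d)//B3LYP-D3(BJ)/def2-SVP the barrier, counted from the separated molecules, rises by 2.1 kcal/mol; both barriers are in electronic energy in the gas phase. Next along the row, from B3LYP-D3(BJ)/def2-SVP to ωB97X-D/def2-SVP//B3LYP-D3(BJ)/def2-SVP the barrier, counted from the separated molecules, rises by 3.4 kcal/mol; both barriers are in electronic energy in the gas phase. Then, from B3LYP-D3(BJ)/def2-SVP to ωB97X-D/def2-TZVP//B3LYP-D3(BJ)/def2-SVP the barrier, counted from the separated molecules, rises by 7.3 kcal/mol; both barriers are in electronic energy in the gas phase.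

That leaves where the step leads. The geometry's method gives a -5.1 kcal/mol reaction energy in electronic energy between the minima at the two ends of the path at B3LYP-D3(BJ)/def2-SVP in the gas phase. The path has a -12.7 kcal/mol reaction energy in electronic energy between the minima at the two ends of the path at ωB97M-V/def2-TZVP//B3LYP-D3(BJ)/def2-SVP in the gas phase. The two sides show a -19.8 kcal/mol reaction energy in electronic energy between the separate, relaxed molecules of the two sides at ωB97M-V/def2-TZVP//B3LYP-D3(BJ)/def2-SVP in the gas phase. The blind forecast of -25.0 kcal/mol for the reaction energy in electronic energy between the separate, relaxed molecules of the two sides at ωB97M-V/def2-TZVP//B3LYP-D3(BJ)/def2-SVP in the gas phase came out 5.2 kcal/mol too low.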